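What happens to the atoms in this step, and what does its reaction energy come to?

Start with the drawing: `C[C:7]#[N+:9][CH2-:3].CCO[C:1](C)=[CH2:2]>>CCO[C@@:1]1(C)[C:7](C)=[N:9][CH2:3][CH2:2]1`. The step drawn here, read from left to right, is a 1,3-dipolar cycloaddition of a nitrile ylide to an alkene.

Take the left side. The nitrile ylide `[CH2-:3][N+:9]#[C:7]C` has C7, N9 and C3 as its reacting atoms, with a formal positive charge on N9 and a formal negative charge on C3. C7 bears a methyl group, and C3 is a methylene end. The alkene `[CH2:2]=[C:1](C)OCC` has its double bond between C1 and C2. C1 bears a methyl group and an ethoxy group, and C2 is a methylene end.

On the right stands one molecule, `CCO[C@:1]1(C)[CH2:2][CH2:3][N:9]=[C:7]1C`, with a five-membered ring that holds one nitrogen atom. Two bonds form. C7-C1 joins the methyl-bearing carbon of the ylide to the alkene carbon that carries the ethoxy group, and C3-C2 joins the two methylene ends. C1-C2 drops to a single bond. The carbon-nitrogen triple bond of the ylide is drawn as a double bond in the product, and the right side carries no formal charges. C1 is a stereocentre in the product.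

A reaction energy here is the product side's energy less the reactant side's, taken between the separate, relaxed molecules of the two sides; a single level serves throughout, B3LYP-D3(BJ)/def2-SVP in the gas phase, for geometries and harmonic frequencies too; throughout this class two molecules become one. The correction of this step is +5.5 kcal/mol: its reaction energy is -65.2 kcal/mol in electronic energy and -59.7 kcal/mol with zero-point energy. The correction is a change in zero-point energy, the energy that every vibration keeps even at absolute zero: one molecule made from two has more vibrations than the two had together. For the 22,029 computed steps of whatever class in which two molecules become one, the largest with 28 non-hydrogen atoms, the correction has a median of +4.5 kcal/mol, and four in five lie between +3.4 kcal/mol and +5.6 kcal/mol; where no class is known, add 4.5 kcal/mol to the electronic reaction energy and keep a margin of 1.1 kcal/mol. That margin comes from the classes counted, most of them cycloadditions, and holds less often outside them. Narrowed to this class (262 counted steps) the median correction is +6.1 kcal/mol and four in five fall between +5.6 kcal/mol and +6.6 kcal/mol; the step told here stands under that range. For a further step of the class: add 6.1 kcal/mol to its electronic reaction energy to obtain the one with zero-point energy; margin 0.5 kcal/mol (how far that range reaches from its median); it is the correction's spread that the margin measures: how accurate the reaction energy is at this level is another matter. Worked on this step, the rule by the count of molecules gives -60.7 kcal/mol; computed: -59.7 kcal/mol; 1.0 kcal/mol apart, inside the count's margin of 1.1 kcal/mol. With the class known, -65.2 kcal/mol plus 6.1 kcal/mol comes to -59.1 kcal/mol, which leaves 0.6 kcal/mol to the computed -59.7 kcal/mol, outside the class's margin of 0.5 kcal/mol; on this step the class's rule is the closer of the two. With the geometries unchanged, a better level, ωB97M-V/def2-TZVP, gives this step an electronic reaction energy of -72.4 kcal/mol.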